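`C[Se@@:8](=[O:9])[CH:5]1CCC(C=O)(C=O)C[CH2:6]1`

On this six-membered ring, C5 carries a methyl selenoxide group, with Se8 bonded to the methyl carbon and double-bonded to O9. The next ring carbon, C6, carries H6 as one of its two hydrogens. Two aldehyde groups share a single ring carbon, and that carbon is bonded to neither C5 nor C6. The full scheme is `C[Se@@:8](=[O:9])[CH:5]1CCC(C=O)(C=O)C[CH2:6]1>>C[Se:8][OH:9].O=CC1(C=O)CC[CH:5]=[CH:6]C1`. As drawn, from left to right, this step is a selenoxide syn elimination.

Reading across the arrow, H6 moves from C6 to O9. H6-C6 breaks and H6-O9 forms. C5-Se8 breaks as well, Se8-O9 drops to a single bond, and C6-C5 rises to a double bond in the ring. Selenium leaves with its methyl group, O9 and H6 as a separate small molecule.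

Working from the structures alone, the forecaster reasoned that O9 would be a good internal base on a strongly polarised selenium-oxygen unit. It expected the carbon-selenium bond to be long and weak, and that should make the leaving step cheap. The forecaster judged the barrier from those two points. For the hydrogen transfer, the forecaster expected H6-C6 to be further along than H6-O9 at the saddle point. The forecaster thought O9 would need a close approach before binding strongly. It thought C6 would let go of H6 readily once C5-Se8 began to stretch. The forecaster judged the lengths of the two bonds to H6 on the same reasoning.

What does the saddle point look like? The optimised structure has lengths of 1.36 Å for H6-O9 and 1.26 Å for H6-C6 and 2.52 Å for C5-Se8 at the transition state. For scale, the reactant end of the path has an H6-C6 distance of 1.10 Å at the reactant end of the path and a C5-Se8 distance of 2.01 Å. The hydrogen finishes with an H6-O9 distance of 0.98 Å at the product end of the path. On the oxygen side, the blind forecast of 1.30 Å for H6-O9 at the transition state turned out 0.06 Å too short, which counts as a hit. The forecast of 1.33 Å for H6-C6 turned out 0.07 Å too long, which counts as a hit.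

Lengths alone leave open how far each bond has come, so bond orders are the next thing to read. The bond orders are of Wiberg's kind, in the IAO basis and the charges are IAO charges, at B3LYP-D3(BJ)/def2-SVP. The saddle point has H6-C6 with a bond order of 0.55 at the transition state, H6-O9 with a bond order of 0.34 and C5-Se8 with a bond order of 0.45. The ring bond that ends up double stands at C6-C5 with a bond order of 1.28. H6-O9 has covered 42% of the way to its product bond order, and H6-C6 has covered 43% of the way to its product bond order. Turning to the hydrogen transfer, the blind forecast that H6-C6 would be further along than H6-O9 at the transition state does not hold: at the transition state, H6-C6 and H6-O9 are about equally far along. C5-Se8 has covered 46% of the way to its product bond order at the transition state, and at the transition state, C5-Se8 and H6-C6 are about equally far along. The three forming and breaking bonds have made 44% of their change in bond order on average at the transition state, with a synchronicity of 0.97 at the transition state.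

What happens at selenium as it lets go of carbon? The reactant end has 1.08 e on Se8 at the reactant end of the path, and the saddle point has 0.71 e on Se8 at the transition state.

Where does this saddle point lie between the two ends? The saddle point is central, and the path has a single stage.

Now the height of the climb. Unless something else is named, barriers are counted from the minimum at the reactant end of the path and given in electronic energy with zero-point energy, in the gas phase, at ωB97M-V/def2-TZVP//B3LYP-D3(BJ)/def2-SVP. The calculation arrives at a barrier of 21.2 kcal/mol above the minimum at the reactant end of the path, in electronic energy with zero-point energy at ωB97M-V/def2-TZVP//B3LYP-D3(BJ)/def2-SVP in the gas phase. The blind forecast of 19.0 kcal/mol for the barrier in electronic energy with zero-point energy above the minimum at the reactant end of the path at ωB97M-V/def2-TZVP//B3LYP-D3(BJ)/def2-SVP in the gas phase turned out 2.2 kcal/mol too low. For comparison, the method behind the geometries gives a barrier of 12.7 kcal/mol above the minimum at the reactant end of the path, in electronic energy with zero-point energy at B3LYP-D3(BJ)/def2-SVP in the gas phase. A change of medium is the last check on the climb. At B3LYP-D3(BJ)/def2-SVP, in electronic energy, the SMD (solvation model based on density) continuum model of acetonitrile in place of the gas phase raises the barrier, counted from the minimum at the reactant end of the path, by 2.3 kcal/mol.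

Where does the step end? It finishes with a reaction energy of -10.5 kcal/mol between the minima at the two ends of the path, in electronic energy with zero-point energy at ωB97M-V/def2-TZVP//B3LYP-D3(BJ)/def2-SVP in the gas phase.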